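`C=C/[CH:2]=[N+:1](\C)[CH2-:9].C[C:7]#[C:3]CC#N`

One group differs between the two reactions. The molecule with the triple bond carries a cyanomethyl group on C3 in `C[C:7]#[C:3]CC#N` and a 3-furyl group on C3 in `CC#Cc1ccoc1`. The other reactant in both is `C=C/C=[N+](/[CH2-])C`.

For the cyanomethyl member, the reaction as drawn is `C=C/[CH:2]=[N+:1](\C)[CH2-:9].C[C:7]#[C:3]CC#N>>C=C[C@H:2]1[N:1](C)[CH2:9][C:3](CC#N)=[C:7]1C`. Two bonds form, C2-C7 and C9-C3, and a five-membered ring closes through N1. C2-N1 drops to a single bond. The drawn product has a double bond between C3 and C7, and the varied group stays on C3. The change sits directly on an atom that takes on a new bond, and C7 stands next to it.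

What does this one change do to the barrier? What happens at each new bond, and where does the step end?

Energies come first: unless something else is named, an energy here is an electronic energy at ωB97M-V/def2-TZVP on geometries from B3LYP-D3(BJ)/def2-SVP in the gas phase and a barrier is counted from the separated molecules. In the calculation, going from the 3-furyl member to the cyanomethyl member lowers the barrier in electronic energy above the separated molecules at ωB97M-V/def2-TZVP//B3LYP-D3(BJ)/def2-SVP in the gas phase by 3.4 kcal/mol, from 2.3 kcal/mol to -1.1 kcal/mol.

The saddle points come next. By bond order is meant the Wiberg bond order in the IAO basis, by charge the IAO charge, at B3LYP-D3(BJ)/def2-SVP. The bond to look at now is the one that forms at the carbon bearing the group, C9-C3. How long is it in each member? The optimised structures have a C9-C3 distance of 2.34 Å at the transition state of the cyanomethyl member and a C9-C3 distance of 2.37 Å at the transition state of the 3-furyl member.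

The other new bond joins C2 to C7, the neighbour of C3. How does this distance compare between the members? C2-C7 at the transition state of the cyanomethyl member, 2.60 Å, is longer than that bond at the transition state of the 3-furyl member, 2.52 Å.

How do the two new bonds stand to each other within the 3-furyl member? C9-C3 and C2-C7 are about equally far along at the transition state of the 3-furyl member. And where on the path do the saddle points lie? The transition state is early in both members.

What of the charge on the four carbons that take on new bonds? The two members are about the same in the charge on C2, the charge on C9, the charge on C7 and the charge on C3, all at the transition state.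

Where does each step end, once the ring has closed? The reaction energy in electronic energy between the separate, relaxed molecules of the two sides at ωB97M-V/def2-TZVP//B3LYP-D3(BJ)/def2-SVP in the gas phase for the cyanomethyl member, -84.9 kcal/mol, is lower than that for the 3-furyl member, -82.2 kcal/mol.

And the C2-C7 distance at the transition state: does it go along with the barrier here?

In this pair the lower barrier in electronic energy above the separated molecules at ωB97M-V/def2-TZVP//B3LYP-D3(BJ)/def2-SVP in the gas phase goes with the longer C2-C7 distance at the transition state.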